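`C/[N+:9]([CH2-:3])=[CH:7]/C#N.C[C:4](C#N)=[CH2:6]`

What happens to the barrier when the cyano group on C4 of the alkene partner gives way to an acetyl group?

Both reactions start from `[CH2-:3]/[N+:9](C)=[CH:7]\C#N`, which carries a methylene end at C3, a methyl group on N9 and a cyano group on C7. The alkene partner is `[CH2:6]=[C:4](C)C#N` in the cyano member and `[CH2:6]=[C:4](C)C(C)=O` in the acetyl member. Its methylene end is C6, and C4 holds a methyl group beside the group that varies. That group sits directly on C4, an atom that gains a bond. The cyano reaction runs as `C/[N+:9]([CH2-:3])=[CH:7]/C#N.C[C:4](C#N)=[CH2:6]>>C[N:9]1[CH2:3][CH2:6][C@@:4](C)(C#N)[C@@H:7]1C#N`. C7-C4 and C3-C6 form, and C4-C6 and C7-N9 drop to single bonds. The product of each reaction holds a five-membered ring of four carbons and one nitrogen.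

Does the change touch the barrier, and in which direction? What follows is electronic energy at ωB97M-V/def2-TZVP on geometries from B3LYP-D3(BJ)/def2-SVP in the gas phase wherever nothing else is named, with each barrier counted from the separated molecules. Going from the cyano member to the acetyl member lowers the barrier in electronic energy above the separated molecules at ωB97M-V/def2-TZVP//B3LYP-D3(BJ)/def2-SVP in the gas phase by 1.9 kcal/mol, from -1.3 kcal/mol to -3.2 kcal/mol.

With the barriers in hand, the transition states come next. The calculation finds an endo structure for the cyano member and an endo structure for the acetyl member, whose carbonyl group is turned s-cis to the reacting C4-C6 double bond. The bond orders are of Wiberg's kind, in the IAO basis and the charges are IAO charges, at B3LYP-D3(BJ)/def2-SVP.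

The new bond at C4 is C7-C4, and the other new bond is C3-C6. How do these two stand in the acetyl member? At the transition state of the acetyl member, C7-C4 is less advanced than C3-C6.

And how evenly do the two bonds change in each member? The synchronicity at the transition state of the cyano member, 0.66, is larger than that at the transition state of the acetyl member, 0.51.

Where on the path do the transition states stand? The transition state is early in both members.

What of the shared progress of the forming bonds and the charges on the four carbons that react? The two members are about the same in the mean share of their change in bond order that the two forming bonds have made, the charge on C7, the charge on C3, the charge on C4 and the charge on C6, all at the transition state.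

Once the ring has closed, where does each step end? The reaction energy in electronic energy between the separate, relaxed molecules of the two sides at ωB97M-V/def2-TZVP//B3LYP-D3(BJ)/def2-SVP in the gas phase for the cyano member, -60.3 kcal/mol, is higher than that for the acetyl member, -61.4 kcal/mol.

And the two barriers at the level that supplied the geometries? The barrier in electronic energy above the separated molecules at B3LYP-D3(BJ)/def2-SVP in the gas phase for the acetyl member, -9.6 kcal/mol, is lower than that for the cyano member, -6.1 kcal/mol.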